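Look at what sits on the reacting atoms in `[CH:3]#[N+:9][S-:1].c1cncc([C:2]2=[CH:7]CCC2)c1>>c1cncc([C@:2]23CCC[C@H:7]2[S:1][N:9]=[CH:3]3)c1`. As drawn, from left to right, this step is a 1,3-dipolar cycloaddition of a nitrile sulfide to an alkene. The small partner, `[CH:3]#[N+:9][S-:1]`, is a three-atom chain: C3 carries one hydrogen and a triple bond to N9, and N9, with a positive formal charge, is bonded to S1, which has a negative formal charge. The alkene partner is a cyclopentene, `[CH:7]1=[C:2](c2cccnc2)CCC1`, with its double bond between C2 and C7. C2 has no hydrogen and carries a pyridine ring, attached through the ring carbon two bonds from the ring nitrogen. C7 carries one hydrogen, and each alkene carbon has a methylene group of the cyclopentene beside it. Two bonds form: C3-C2 joins the chain's carbon end to the pyridine-bearing alkene carbon, and S1-C7 joins its sulfur end to the alkene carbon with the hydrogen. C2-C7 drops to a single bond. C3-N9 is a triple bond on the left and a double bond on the right. The product is `[CH:3]1=[N:9][S:1][C@@H:7]2CCC[C@:2]12c1cccnc1`, with no formal charge on N9 or S1. Its new five-membered ring runs through C2, C3, N9, S1 and C7, and shares the C2-C7 edge with the carbocycle. Barriers are heights above the separated molecules; one level serves throughout, B3LYP-D3(BJ)/def2-SVP, and the energies are electronic; every structure stays as optimised in the gas phase; a solvent model changes the energy alone. In the gas phase this step's barrier is 3.0 kcal/mol; in a conductor-like polarizable continuum model of acetonitrile it is 5.9 kcal/mol; that makes a shift of +2.9 kcal/mol. Among the steps counted for the class, 570 in all, the median shift of the barrier is +2.6 kcal/mol; eight of ten lie between +1.7 kcal/mol and +4.4 kcal/mol; this step belongs to those counted and lies within that span. For a further step that belongs to this class, add 2.6 kcal/mol to its barrier in the gas phase to estimate the one in the conductor-like model of acetonitrile; that estimate has a margin of 1.8 kcal/mol, the farthest that the span runs from its median; the margin is as wide as the shift scatters in the class and says nothing of a model's accuracy; more than half of the median shift is margin here (1.8 kcal/mol of 2.6 kcal/mol): the direction carries to a further step, the size much less so. Carried out on this step, the rule gives 3.0 kcal/mol plus 2.6 kcal/mol, that is 5.6 kcal/mol, and the calculation in the conductor-like model of acetonitrile has 5.9 kcal/mol, so that 0.3 kcal/mol lies between the two, inside the margin; the barrier in the gas phase, left as it is, lies 2.9 kcal/mol from the value computed in the conductor-like model of acetonitrile.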